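A: What can be said about this barrier before anything is computed for this molecule? I propose that we read the drawings and then ask a class of related reactions.

B: Then read them. What is the reactant?

A: It is `C[C@H]1CN1C=O`, with labels `C[C@@H]1[N:2](C=O)[CH2:7]1`. A ring of three atoms holds the nitrogen N2, the carbon C7 and a stereocentre that bears a methyl group. N2 carries a formyl group outside the ring. C7 carries the hydrogen H7.

B: And the product?

A: It is `C[C@@H]1[NH+:2](C=O)[CH-:7]1`. The former H7 now sits on N2, which is drawn with a positive formal charge, and C7 is drawn with a negative one. The whole event is `C[C@@H]1[N:2](C=O)[CH2:7]1>>C[C@@H]1[NH+:2](C=O)[CH-:7]1`.

B: Name the bonds.

A: N2-H7 forms and C7-H7 breaks. N2 and C7 are neighbours in the ring, so the hydrogen moves between two atoms that are bonded to one another. The reacting atoms N2, C7 and H7 form a ring of three atoms at the transition state.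

B: What makes a set of reactions a class for this purpose, and over which reactions are its numbers counted?

A: Here is the definition, and then the count.

What makes these reactions one class: N2-H7 forms, C7-H7 breaks, and C7-N2 changes its bond order; one reactant molecule; the data set of Grambow, Pattanaik and Green, computed anew at B3LYP-D3(BJ)/def2-SVP. Nothing else is shared by rule.

The numbers of the class are counted over 52 of the reactions of this class from the data set of Grambow, Pattanaik and Green that we have computed anew, drawn by lot, each with a path of our own that joins its two ends.

B: Before I look at a number from it, how close does such a card come over its own members? And what kind of energy are we talking about?

A: On the convention, what follows is electronic energy at ωB97M-V/def2-TZVP on geometries from B3LYP-D3(BJ)/def2-SVP in the gas phase wherever nothing else is named, with each barrier counted from the minimum at the reactant end of the path. The test of the card yields a mean absolute error of 6.9 kcal/mol for the card's own estimate of the barrier in electronic energy (the median of the other members), each member left out in turn. As a count, for 13% of the members the left-out estimate lies within two kcal/mol of the calculated barrier.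

B: Noted. Where does the anchor lie?

A: The members give a median barrier of the class of 69.9 kcal/mol in electronic energy above the minimum at the reactant end of the path.

B: That is a median, and it is not this reaction's barrier. What does the card say for our molecule?

A: For this reaction, the class card's estimate of 70.0 kcal/mol for the barrier in electronic energy above the minimum at the reactant end of the path at ωB97M-V/def2-TZVP//B3LYP-D3(BJ)/def2-SVP in the gas phase, made without this reaction, came out 0.2 kcal/mol too high.

B: Give me the calculated value itself.

A: The path through the saddle point has a barrier of 69.8 kcal/mol in electronic energy above the minimum at the reactant end of the path at ωB97M-V/def2-TZVP//B3LYP-D3(BJ)/def2-SVP in the gas phase.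

B: And where does the product end up?

A: The same calculation has a reaction energy of 55.8 kcal/mol in electronic energy between the minima at the two ends of the path at ωB97M-V/def2-TZVP//B3LYP-D3(BJ)/def2-SVP in the gas phase. On the place of the transition state along the path, the saddle point is central.

B: Now the geometry. How long are the two bonds to H7 across the class?

A: For the forming bond the members show a 10th-percentile N2-H7 length of 1.15 Å at the transition states of the class and a median N2-H7 length of 1.18 Å. For the breaking bond the spread runs between a 10th-percentile C7-H7 length of 1.35 Å and a 90th-percentile C7-H7 length of 1.57 Å.

B: What does the card estimate for our two bonds?

A: For the new bond, the class card's estimate of 1.18 Å for N2-H7 at the transition state, made without this reaction, came out exactly right. For the old bond, the class card's estimate of 1.39 Å for C7-H7 at the transition state, made without this reaction, came out 0.02 Å too short.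

B: And the lengths in the optimised structure?

A: The saddle point of this reaction has 1.18 Å for N2-H7 and 1.41 Å for C7-H7 at the transition state.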